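`[CH2:3]=[CH:9][CH:8]=[CH2:6].C1CC1[CH:1]=[O:4]`

Let us draw the ring in which the bonds change: C1, C3, C9, C8, C6 and O4, six reacting atoms closed into a loop at the saddle point, and the calculation has it in the exo shape. The diene `[CH2:3]=[CH:9][CH:8]=[CH2:6]` brings the four carbons C3, C9, C8 and C6. The aldehyde `C1CC1[CH:1]=[O:4]` brings C1 and O4, and C1 carries the cyclopropyl group.

Now we go round that loop bond by bond. C3-C1 forms, and C6-O4 forms. C3-C9 drops to a single bond, and C8-C6 drops to a single bond as well. C9-C8 rises to a double bond. C1-O4 drops to a single bond. What we end with is `C1CC1[C@H:1]1[CH2:3][CH:9]=[CH:8][CH2:6][O:4]1`, with the cyclopropyl group still on C1.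

The saddle point, and the minima on both sides of it, are optimised at B3LYP-D3(BJ)/def2-SVP; each other level named below is a single point on those same geometries. Before any energy goes on the board we fix our convention: unless something else is named, an energy here is an electronic energy at B3LYP-D3(BJ)/def2-SVP in the gas phase, and a barrier is counted from the separated molecules.

So here are our questions. What does a change of level do to the height of this saddle point? By how much does the number differ from one level to the next? And what does the reaction energy become at each of them?

We take the shifts one level at a time. To begin, going from B3LYP-D3(BJ)/def2-SVP to B3LYP/6-31G(d)//B3LYP-D3(BJ)/def2-SVP, in electronic energy in the gas phase, raises the barrier, counted from the separated molecules, by 6.3 kcal/mol. Next on the board, going from B3LYP-D3(BJ)/def2-SVP to M06-2X/def2-TZVP//B3LYP-D3(BJ)/def2-SVP, in electronic energy in the gas phase, raises the barrier, counted from the separated molecules, by 4.5 kcal/mol. And for the remaining level, going from B3LYP-D3(BJ)/def2-SVP to PBE0-D3(BJ)/def2-TZVP//B3LYP-D3(BJ)/def2-SVP, in electronic energy in the gas phase, moves the barrier, counted from the separated molecules, by 0.3 kcal/mol, which counts as about the same.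

Then the barriers themselves, in the same order of levels. At the geometry's own level the calculation gives a barrier of 25.4 kcal/mol in electronic energy above the separated molecules at B3LYP-D3(BJ)/def2-SVP in the gas phase. We write beneath it a barrier of 31.7 kcal/mol in electronic energy above the separated molecules at B3LYP/6-31G(d)//B3LYP-D3(BJ)/def2-SVP in the gas phase. The third line of the column is a barrier of 29.9 kcal/mol in electronic energy above the separated molecules at M06-2X/def2-TZVP//B3LYP-D3(BJ)/def2-SVP in the gas phase. The fourth line is a barrier of 25.1 kcal/mol in electronic energy above the separated molecules at PBE0-D3(BJ)/def2-TZVP//B3LYP-D3(BJ)/def2-SVP in the gas phase.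

Now the other side of the step, from the two separate molecules to the product. For the geometry's own level we find a -22.6 kcal/mol reaction energy in electronic energy between the separate, relaxed molecules of the two sides at B3LYP-D3(BJ)/def2-SVP in the gas phase. Computed next is a -16.7 kcal/mol reaction energy in electronic energy between the separate, relaxed molecules of the two sides at B3LYP/6-31G(d)//B3LYP-D3(BJ)/def2-SVP in the gas phase. After that we note a -24.2 kcal/mol reaction energy in electronic energy between the separate, relaxed molecules of the two sides at M06-2X/def2-TZVP//B3LYP-D3(BJ)/def2-SVP in the gas phase. The column closes with a -26.9 kcal/mol reaction energy in electronic energy between the separate, relaxed molecules of the two sides at PBE0-D3(BJ)/def2-TZVP//B3LYP-D3(BJ)/def2-SVP in the gas phase.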